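Which bonds change in `C[C:1](=[CH2:5])[C:2](c1cccnc1)=[N+:4]=[N-:3]>>C[C:1]1=[C:2](c2cccnc2)[N:4]=[N:3][CH2:5]1`, how high is the barrier of this step, and what allowance goes with a next step of its class? On C2 of the reactant `[CH2:5]=[C:1](C)[C:2](=[N+:4]=[N-:3])c1cccnc1` sit a pyridine ring, joined through one of its carbons, and the diazo group, whose inner nitrogen N4 bears the formal positive charge and whose terminal nitrogen N3 bears the formal negative charge. Next to C2 stands C1, which carries a methyl group and a double bond to the methylene end C5. The step drawn here, read from left to right, is a 1,5-electrocyclisation of a vinyldiazo compound to a 3H-pyrazole. The open chain runs from C5 through C1, C2 and N4 to N3, with C5 and N3 at its two ends. The new bond C5-N3 closes the chain. C1-C2, drawn single in the reactant, rises to a double bond, and C5-C1 and C2-N4 each drop to a single bond. What is new in the product `C[C:1]1=[C:2](c2cccnc2)[N:4]=[N:3][CH2:5]1` is a five-membered ring with no formal charges, in which C5 is a saturated methylene carbon bonded to N3.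
On geometries from B3LYP-D3(BJ)/def2-SVP throughout: electronic energies in the gas phase, with barriers from the reactant at its lowest located minimum. +1.4 kcal/mol: by so much this step's barrier moves from B3LYP-D3(BJ)/def2-SVP, 24.5 kcal/mol, to ωB97M-V/def2-TZVP, 25.9 kcal/mol. In its class 99 steps are computed alike, median move +0.7 kcal/mol; eight of ten of those steps lie between -0.3 kcal/mol and +1.2 kcal/mol: this step lies over the upper end of that span. The class moves by +0.7 kcal/mol in the median, by less than its allowance; on a single step the median may help or not; for a next step computed alike, put the ωB97M-V/def2-TZVP barrier at the B3LYP-D3(BJ)/def2-SVP barrier plus the class's median, allowance 1.0 kcal/mol: the sum lay that near in eight of ten or more of the steps counted. For this step the sum of 24.5 kcal/mol and the median is 25.2 kcal/mol; the barrier at ωB97M-V/def2-TZVP is 25.9 kcal/mol, 0.7 kcal/mol away, within the allowance; without the median the distance is 1.4 kcal/mol; that allowance is the span's longer side from the median: a step can lie beyond the end nearer the median and within the allowance. This step is itself among the 99 steps counted.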